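I start with what is drawn. The reactant is `CCOc1cc[c:9]([O:4][CH2:5][CH:2]=[CH2:1])[cH:7][cH:8]1`. A benzene ring carries two ether groups on opposite carbons. One is an ethoxy group, and it takes no part in the bond changes. The other is an allyloxy group: O4 sits on the ring carbon C9 and holds the methylene C5, which leads on to C2 and the terminal methylene C1. Next to C9 in the ring is C7, which bears a hydrogen, and next to that is C8.

Now the product, `CCOC1=[CH:8][C@H:7]([CH2:1][CH:2]=[CH2:5])[C:9](=[O:4])C=C1`. C7 is bonded to C1, so C7-C1 forms. O4 has let go of C5, so O4-C5 breaks. C9-O4 rises to a double bond, a ketone. In the allyl chain C5-C2 rises to a double bond and C2-C1 drops to a single bond. The allyl group has turned end for end. C7 keeps its hydrogen and is now a stereocentre with four single bonds. The six-membered carbon ring is a cyclohexadienone.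

I trace the reacting atoms: C9, O4, C5, C2, C1, C7. At the saddle point these six form a ring, and its shape is boat. C8 is the seventh labelled atom, and C7-C8 lies outside that ring.

The saddle point and the minima on both sides were optimised at B3LYP-D3(BJ)/def2-SVP. Every other level is a single point on those geometries. What does each of the other levels do to the barrier? And how high is the barrier at each of them?

I fix the convention: what follows is electronic energy at B3LYP-D3(BJ)/def2-SVP in the gas phase wherever nothing else is named, with each barrier counted from the reactant at its lowest located minimum.

The shifts come before the barriers. I take the level nearest in name to begin with: in electronic energy in the gas phase, the change from B3LYP-D3(BJ)/def2-SVP to B3LYP/6-31G(d)//B3LYP-D3(BJ)/def2-SVP raises the barrier, counted from the reactant at its lowest located minimum, by 1.5 kcal/mol. Next, in electronic energy in the gas phase, the change from B3LYP-D3(BJ)/def2-SVP to M06-2X/def2-TZVP//B3LYP-D3(BJ)/def2-SVP raises the barrier, counted from the reactant at its lowest located minimum, by 9.0 kcal/mol. Then the remaining pair of levels, with one basis set and then the other. For one of them, in electronic energy in the gas phase, the change from B3LYP-D3(BJ)/def2-SVP to ωB97X-D/def2-SVP//B3LYP-D3(BJ)/def2-SVP raises the barrier, counted from the reactant at its lowest located minimum, by 8.9 kcal/mol. For its partner, in electronic energy in the gas phase, the change from B3LYP-D3(BJ)/def2-SVP to ωB97X-D/def2-TZVP//B3LYP-D3(BJ)/def2-SVP raises the barrier, counted from the reactant at its lowest located minimum, by 6.7 kcal/mol.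

Now the barriers themselves, in that order of levels: the barrier in electronic energy above the reactant at its lowest located minimum in the gas phase, always with the saddle point and the minima on both sides as optimised at B3LYP-D3(BJ)/def2-SVP, comes to 36.6 kcal/mol at B3LYP-D3(BJ)/def2-SVP, 38.1 kcal/mol at B3LYP/6-31G(d), 45.6 kcal/mol at M06-2X/def2-TZVP, 45.5 kcal/mol at ωB97X-D/def2-SVP and 43.3 kcal/mol at ωB97X-D/def2-TZVP.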